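`C[CH2:5][OH:6].C/[N:2]=[CH:9]/C1CC1`

I start with what is drawn. C5 carries a methyl group, a second hydrogen, O6 and H5. O6 carries H6. N2 carries a methyl group and a double bond to C9. C9 carries a cyclopropyl group and one hydrogen of its own. I write the step out: `C[CH2:5][OH:6].C/[N:2]=[CH:9]/C1CC1>>C[CH:5]=[O:6].C[NH:2][CH2:9]C1CC1`. As drawn, from left to right, this step is an uncatalysed transfer of two hydrogens from an alcohol to an imine.

What has to change? H5 leaves C5 and lands on C9. H6 leaves O6 and lands on N2. Two bonds form, H5-C9 and H6-N2. Two bonds break, H5-C5 and O6-H6. C5-O6 rises to a double bond. C9-N2 drops to a single bond. I hold on to those bonds.

Now the expectations from these structures. The forecaster pictured one cyclic transition state with both hydrogens in flight at once. The path would then run in one stage. The forecaster reasoned that H6 would move readily from the electronegative O6 to the basic lone pair on N2. That motion should turn the imine into something iminium-like. C9 should then pull H5 much more strongly. The forecaster expected O6-H6 to change before H5-C9. The forecaster judged the hydride-like passage of H5 to be the hard part. The energy should peak with that hydrogen roughly midway, and the transition state should be central. The forecaster argued that two neutral closed-shell partners would have to pay dearly for the cyclic array, and it guessed a figure for the barrier from that.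

Now I go to the path. Unless something else is named, barriers are counted from the complex of the two partners and given in electronic energy, in the gas phase, at B3LYP-D3(BJ)/def2-SVP. Bond orders are Wiberg bond orders in the IAO basis.

Where does the transition state lie? 46% of the stretch of the path in which the bonds change lies before the transition state. I commit to that place.

How high is the climb? The calculation gives a barrier of 38.2 kcal/mol at ωB97M-V/def2-TZVP//B3LYP-D3(BJ)/def2-SVP in the gas phase, in electronic energy, above the complex of the two partners. Beside it stands a barrier of 31.9 kcal/mol at B3LYP-D3(BJ)/def2-SVP in the gas phase, in electronic energy, above the complex of the two partners. The blind forecast of 35.0 kcal/mol for the barrier in electronic energy above the complex of the two partners at B3LYP-D3(BJ)/def2-SVP in the gas phase turned out 3.1 kcal/mol too high.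

I look at H5 between C5 and C9, and at H6 between O6 and N2. 48% into the stretch of the path in which the bonds change, the electronic energy at B3LYP-D3(BJ)/def2-SVP in the gas phase stands at 31.7 kcal/mol above the complex of the two partners; H5-C9 is 1.49 Å long (bond order 0.37), H6-N2 is 1.11 Å long (0.66), H5-C5 is 1.31 Å long (0.54), O6-H6 is 1.43 Å long (0.24). The blind forecast that the transition state would be central holds: early or late is judged here by the bond orders: on average the four forming and breaking bonds have come 52% of their way at the transition state (early under 40%, late over 60%), which makes it central; the place on the way, in per cent of the stretch, is a second measure.

Does O6-H6 change before H5-C9? O6-H6 reaches half of its change at 38% of the stretch of the path in which the bonds change, and H5-C9 reaches half of its change at 53% of that stretch. The blind forecast that O6-H6 would change before H5-C9 along the path has the numbers leaning in its favour: they put O6-H6 ahead, though not by enough on every measure for a firm call.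

And the other two bonds, H6-N2 and H5-C5? H6-N2 reaches half of its change at 38% of the stretch of the path in which the bonds change, and H5-C5 reaches half of its change at 52% of that stretch.

How many stages does the path have? The blind forecast that the path would run in one stage holds: the path has a single stage.

I follow H5 onto C9 and H6 onto N2. 96% into the stretch of the path in which the bonds change, the electronic energy at B3LYP-D3(BJ)/def2-SVP in the gas phase stands at 11.7 kcal/mol above the complex of the two partners; H5-C9 is 1.12 Å long (bond order 0.86), H6-N2 is 1.02 Å long (0.86), H5-C5 is 1.90 Å long (0.06), O6-H6 is 1.81 Å long (0.05). From the point at 96% of that stretch the energy has 9.5 kcal/mol yet to fall to the minimum at the product end of the path. The step comes with a 2.2 kcal/mol reaction energy at B3LYP-D3(BJ)/def2-SVP in the gas phase, in electronic energy, between the minima at the two ends of the path.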